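Start with what sits at the reacting atoms in `C[C:2]#[N+:9][S-:7].C1C[C:3](=[O:5])C1>>C[C:2]1=[N:9][S:7][C:3]2(CCC2)[O:5]1`: C2 carries a methyl group, and C3 is the carbonyl carbon of cyclobutanone, with two ring methylene carbons as its neighbours. As drawn, from left to right, this step is a 1,3-dipolar cycloaddition of a nitrile sulfide to a carbonyl group.

Notes on the dipole partner: the methyl group hangs on a chain of three atoms, with C2 triple-bonded to N9 and N9 bonded to S7. N9 carries the formal plus charge and S7 the formal minus charge, and the molecule is neutral overall. S7 is terminal, its one bond going to N9. The ketone is a four-membered carbon ring with O5 double-bonded to ring atom C3, and O5 is terminal too. Neither ring neighbour of C3 carries a substituent. None of C2, N9, S7, C3 and O5 bears a hydrogen.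

Now the bond changes. The two ends of the chain, C2 and S7, each take one atom of the carbonyl group. Two bonds form: C2-O5 is a new bond, and S7-C3 is a new bond. The pairing as drawn is carbon to oxygen and sulfur to carbon, and the other way round, C2 to C3 and S7 to O5, is a different product. C2-N9 goes from triple to double as drawn, and O5-C3 drops to a single bond.

What is new in the product is a neutral five-membered ring of C2, N9, S7, C3 and O5, joined to the four-membered ring at C3. C3 now bears S7 and O5 in place of the carbonyl group, and C2 bears its methyl group and O5.

Both barriers are electronic energies in the gas phase, counted from the separated molecules, on geometries from B3LYP-D3(BJ)/def2-SVP. From B3LYP-D3(BJ)/def2-SVP to ωB97M-V/def2-TZVP this step's barrier goes from 4.5 kcal/mol to 6.4 kcal/mol: by +1.9 kcal/mol. Eight of ten of the 42 steps of its class computed alike show a move between +2.0 kcal/mol and +3.9 kcal/mol, with a median of +2.8 kcal/mol: this step lies under the lower end of that span. What to allow for on a next step of this class computed alike: 1.1 kcal/mol around the barrier at B3LYP-D3(BJ)/def2-SVP with the class's median added, as in eight of ten or more of these steps. For this step too the sum came within the allowance: 7.3 kcal/mol, 0.9 kcal/mol from its barrier at ωB97M-V/def2-TZVP; the allowance is the longer of the span's two sides, so a step beyond the span's nearer end can still lie within the allowance; with nothing added the two barriers lie 1.9 kcal/mol apart; this step is itself among the 42 steps counted.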